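`[H]/N=[C:8](/N)[NH:9][C:6](N)=[C:7](C)C`

The ring in which the bonds change at the saddle point has four atoms, C6, C7, C8 and N9, and the step that runs through it is drawn as `[H]/N=[C:8](/N)[NH:9][C:6](N)=[C:7](C)C>>[H]/N=[C:8](/N)[C:7](C)(C)/[C:6](N)=[N:9]/[H]`. Sorted by what happens to the bonds, this step stands with steps that start from one molecule, from two public data sets, recomputed at one level, in which likewise a carbon-carbon bond forms, a carbon-nitrogen bond breaks, a carbon-nitrogen single bond becomes a double bond and a carbon-carbon double bond becomes a single bond. For the class it counts which bonds change and which of them share an atom, nothing else in the molecule; no member has more than 10 non-hydrogen atoms. The reactant `[H]/N=[C:8](/N)[NH:9][C:6](N)=[C:7](C)C` is an open-chain molecule with a guanidine unit at one end and a carbon-carbon double bond, C6-C7, at the other, the two linked through N9. C8 is the central carbon of the guanidine unit: besides N9 it bears an amino group and an imino group. N9 carries one hydrogen and stands between C8 and C6. C6 bears a second amino group, and C7, at the other end of the double bond, bears two methyl groups. In the step, C8-C7 forms, N9-C8 breaks, N9-C6 rises to a double bond and C6-C7 drops to a single bond. In the product `[H]/[N:9]=[C:6](\N)[C:7](C)(C)/[C:8](N)=N\[H]`, the new bond makes C7 a carbon with four carbon neighbours: its two methyl groups, C6 and C8. N9 is now an imino nitrogen on C6, with one hydrogen. The two barriers are taken from the minimum at the reactant end of the path; one level serves throughout, B3LYP-D3(BJ)/def2-SVP in the gas phase, for geometries and harmonic frequencies too; in this class one molecule passes through the saddle point. To the electronic barrier is added the change in zero-point energy, the energy that a molecule's vibrations keep even at absolute zero. -3.6 kcal/mol: that is the correction of this step, whose barrier is 63.5 kcal/mol in electronic energy and 59.9 kcal/mol with zero-point energy. 194 steps counted for the class: a median correction of -2.3 kcal/mol, four in five between -3.1 kcal/mol and -1.6 kcal/mol; this step's correction lies under that range. Taking 2.3 kcal/mol off the electronic barrier of each of these steps gave the one with zero-point energy to within 0.8 kcal/mol in at least four cases in five: the margin to keep. Here: 63.5 kcal/mol less 2.3 kcal/mol leaves 61.2 kcal/mol, against 59.9 kcal/mol computed: 1.3 kcal/mol apart, outside the margin.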